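`CS[c:3]1o[cH:2][cH:4][cH:1]1.FC(F)[CH:8]=[O:7]>>CS[C@@:3]12O[C@@H:2]([CH:4]=[CH:1]1)[C@@H:8](C(F)F)[O:7]2`

`CC[c:3]1o[cH:2][cH:4][cH:1]1.FC(F)[CH:8]=[O:7]>>CC[C@:3]12O[C@H:2]([CH:4]=[CH:1]1)[C@H:8](C(F)F)[O:7]2`

The two reactions shown share their class: either one, taken from left to right as drawn, is a hetero-Diels-Alder reaction of a diene with a heterodienophile.

Same in both reactions: the left-hand side pairs a furan carrying one substituent with difluoroacetaldehyde, whose carbon C8 is double-bonded to O7 and carries the difluoromethyl group, and the right-hand side is a single bridged bicyclic adduct holding all the atoms of those two molecules. In the furan as drawn, the ring oxygen links C2 and C3, C2 is double-bonded to C4, and C3 is double-bonded to C1, with C4 joined to C1 by a single bond. Two bonds form, alike in both members: C2-C8 and C3-O7. The double bonds on the left-hand side are gone on the right-hand side: C8-O7 drops to a single bond, and so do C2-C4 and C1-C3. C4-C1 rises to a double bond. The one group changed is the substituent on C3: the methylthio member has a methylthio group there, joined through sulfur, and the ethyl member has an ethyl group, joined through its methylene carbon. On both sides of each reaction that group stands on C3, itself an atom whose bonds change. On the right-hand side, C3 carries that group along with the ring oxygen, O7 and C1.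

The same structures, those optimised at B3LYP-D3(BJ)/def2-SVP, are used at both levels; the reaction energies compared are electronic ones, for the gas phase; which member has the lower, that is the more negative, reaction energy is said only for differences above 1.0 kcal/mol; for both members the reaction energy is taken between the separate, relaxed molecules of the two sides, right-hand side less left-hand side.

The methylthio member's reaction energy at B3LYP-D3(BJ)/def2-SVP amounts to -1.5 kcal/mol, the ethyl member's to -3.4 kcal/mol: the ethyl member is lower in reaction energy by 1.9 kcal/mol.

Taken at ωB97M-V/def2-TZVP, the reaction energy is -5.3 kcal/mol in the methylthio member's case and -7.1 kcal/mol in the ethyl member's; the difference comes to 1.8 kcal/mol, and the lower value belongs to the ethyl member.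

On paper, the ethyl member's reaction forwards and the methylthio member's backwards add up to an exchange, whose energy is the ethyl member's reaction energy less the methylthio member's.

The methylthio member's reaction energy shifts by -3.8 kcal/mol between B3LYP-D3(BJ)/def2-SVP and ωB97M-V/def2-TZVP; the ethyl member's shifts by -3.7 kcal/mol; the difference between the two changes by 0.1 kcal/mol, from -1.9 kcal/mol to -1.8 kcal/mol.

For 1,499 counted pairs from 1,358 reactions of the class, the median shift of a reaction energy is 1.3 kcal/mol in size, the median change of a difference 0.5 kcal/mol; eight in ten differences change by 1.3 kcal/mol or less; 1,075 pairs can be ranked at B3LYP-D3(BJ)/def2-SVP, and at ωB97M-V/def2-TZVP the ranking is unchanged in 960, reversed in 2 and lost, as too close, in 113; this pair was itself counted for the class.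

For a pair of the class that was not counted, no correction is applied: the difference at B3LYP-D3(BJ)/def2-SVP is taken over at ωB97M-V/def2-TZVP, and eight times out of ten that misses by 1.3 kcal/mol or less; in 960 of the 1,075 ranked pairs the lower member stays the same; for a single reaction energy the median shift is 1.3 kcal/mol: at least twice a difference's 0.5 kcal/mol; agreement between the two settings is counted; the accuracy of either level is a separate matter.

The rule, applied to this pair, misses by 0.1 kcal/mol, within the 1.3 kcal/mol allowed; at B3LYP-D3(BJ)/def2-SVP as at ωB97M-V/def2-TZVP, the lower reaction energy belongs to the ethyl member.

How often such an estimate holds was counted on some computed cases of the class; for further cases it may hold less often.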